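Take the two partners as drawn, `N#Cc1ccc([N:1]=[N+:7]=[N-:4])cc1` and `[CH2:8]=[C:2](C)CC#N`. What sits on the atoms that will react? In the azide, N1 carries the benzene ring with its cyano group in the para position, N7 is the middle nitrogen, and N4 is the bare terminal nitrogen. In the alkene, C2 carries a methyl group and a cyanomethyl group, while C8 is a bare methylene end. So each partner has one substituted end and one open end, and you can state the fork as a short question: which end meets which?

Pair substituted with substituted and you get one path, `N#Cc1ccc([N:1]=[N+:7]=[N-:4])cc1.C[C:2](CC#N)=[CH2:8]>>C[C@:2]1(CC#N)[N:1](c2ccc(C#N)cc2)[N:7]=[N:4][CH2:8]1`. Here N1-C2 and N4-C8 form, and the product `C[C@@:2]1(CC#N)[CH2:8][N:4]=[N:7][N:1]1c1ccc(C#N)cc1` has N1 and C2 as neighbours in a five-membered ring. Pair them the other way and you get the rival, `N#Cc1ccc([N:1]=[N+:7]=[N-:4])cc1.C[C:2](CC#N)=[CH2:8]>>C[C@@:2]1(CC#N)[N:4]=[N:7][N:1](c2ccc(C#N)cc2)[CH2:8]1`. Now N1-C8 and N4-C2 form, and the product `C[C@:2]1(CC#N)[CH2:8][N:1](c2ccc(C#N)cc2)[N:7]=[N:4]1` has N4 bonded to C2 in its five-membered ring. In both products, C2-C8 drops to a single bond and N1-N7 drops to a single bond. The paths go by their names: substituted carbon at substituted nitrogen for the first, substituted carbon at terminal nitrogen for the second.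

What can you expect from these structures alone? The forecaster reasoned that the cyano-bearing ring would drain electron density from the azide. It reasoned that the alkene should donate and the azide should accept. The forecaster thought that N4 would be the electrophilic end of the azide. It thought that C8 would be the most nucleophilic carbon of the alkene. Pairing those two should leave C2 to bond with N1, and the forecaster argued that C2 could best bear developing positive character. The opposite pairing was thought to invert the natural polarity. The forecaster expected that the substituted carbon at substituted nitrogen path would have the lower barrier.

Unless the sentence names something else, read every energy as electronic energy at ωB97M-V/def2-TZVP on geometries from B3LYP-D3(BJ)/def2-SVP in the gas phase and every barrier as measured from the separated molecules. On the two barriers, the blind forecast that the substituted carbon at substituted nitrogen path would have the lower barrier does not hold: the barrier in electronic energy above the separated molecules at ωB97M-V/def2-TZVP//B3LYP-D3(BJ)/def2-SVP in the gas phase on the substituted carbon at terminal nitrogen path, 19.2 kcal/mol, and that on the substituted carbon at substituted nitrogen path, 19.0 kcal/mol, are about the same.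

How far apart do they stand, then? The barrier in electronic energy above the separated molecules at ωB97M-V/def2-TZVP//B3LYP-D3(BJ)/def2-SVP in the gas phase of the substituted carbon at substituted nitrogen path and that of the substituted carbon at terminal nitrogen path lie 0.2 kcal/mol apart, which counts as about the same. The substituted carbon at substituted nitrogen path and the substituted carbon at terminal nitrogen path lie too close to name a winner.

Now go to the transition states themselves. On both paths the reacting atoms N1, N7, N4, C2 and C8 form a ring of five atoms there. Bond orders are Wiberg bond orders in the IAO basis, at B3LYP-D3(BJ)/def2-SVP. How far have the forming bonds come? Take the substituted carbon at substituted nitrogen path: N1-C2 has made 30% of its change in bond order at the transition state of the substituted carbon at substituted nitrogen path, and N4-C8 has made 42% of its change in bond order. The rival path has its own pair: N1-C8 has made 34% of its change in bond order at the transition state of the substituted carbon at terminal nitrogen path, and N4-C2 has made 36% of its change in bond order. Now set the two averages side by side: the mean share of their change in bond order that the two forming bonds have made at the transition state of the substituted carbon at terminal nitrogen path, 35%, and that at the transition state of the substituted carbon at substituted nitrogen path, 36%, are about the same. Where does that place the saddle points along their paths? The transition state is early in both paths. And how evenly do the two new bonds grow on each path? The synchronicity at the transition state of the substituted carbon at substituted nitrogen path, 0.83, is smaller than that at the transition state of the substituted carbon at terminal nitrogen path, 0.97.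

Each path ends at its own product, so look at the finished rings next. For these two, the reaction energy in electronic energy between the separate, relaxed molecules of the two sides at ωB97M-V/def2-TZVP//B3LYP-D3(BJ)/def2-SVP in the gas phase on the substituted carbon at substituted nitrogen path, -28.3 kcal/mol, is higher than that on the substituted carbon at terminal nitrogen path, -32.5 kcal/mol. One more pair of barriers remains for you to read: the barrier in electronic energy above the separated molecules at B3LYP-D3(BJ)/def2-SVP in the gas phase on the substituted carbon at terminal nitrogen path, 12.8 kcal/mol, and that on the substituted carbon at substituted nitrogen path, 12.3 kcal/mol, are about the same.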